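`[cH:6]1[cH:7][n:11][n:1][cH:10][n:3]1.C[Si](C)(C)[C:5](C)=[CH2:8]>>C[Si](C)(C)[C@@:5]1(C)[C@@H:7]2[CH:6]=[N:3][C@@H:10]([N:1]=[N:11]2)[CH2:8]1`

`[cH:6]1[cH:7][n:11][n:1][cH:10][n:3]1.C[C:5](C)=[CH2:8]>>C[C:5]1(C)[C@H:7]2[CH:6]=[N:3][C@H:10]([N:1]=[N:11]2)[CH2:8]1`

One class holds both reactions shown: taken from left to right as drawn, either one is a Diels-Alder reaction of an azine with an alkene or allene.

In both reactions the left-hand side holds the same azine, a six-membered ring of C6, C7, N11, N1, C10 and N3, and beside it a separate alkene, whose double bond joins C5 to the methylene end C8. The right-hand side of each reaction is one bicyclic molecule. Its bridgeheads are C7 and C10, and three two-atom bridges link them: C6 and N3, N11 and N1, C5 and C8. The bonds that the right-hand side has and the left-hand side has not are C7-C5 and C10-C8. No bond breaks as drawn. C5-C8 drops to a single bond. Within the azine ring, C7-N11, N1-C10, C6-C7 and C10-N3 each drops to a single bond, whereas N11-N1 and C6-N3 each rises to a double bond. The one group that is changed stands on C5, directly on an atom whose bonds change: a trimethylsilyl group, bonded through silicon, in the trimethylsilyl member, and a methyl group in the methyl member. On the left-hand side C5 is an alkene carbon. On the right-hand side it is a bridge carbon bonded to C7 and C8, and the group stays on it.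

Neither the kind of energy nor the medium changes: each number is an electronic reaction energy in the gas phase; lower means further towards the negative; at 1.0 kcal/mol or less apart, two reaction energies are too close to call; both reaction energies are defined alike: the difference between the separate, relaxed molecules of the two sides, with the left-hand side subtracted; the four numbers rest on the structures optimised at B3LYP-D3(BJ)/def2-SVP.

The reaction energies at B3LYP/def2-SVP are -1.9 kcal/mol (the trimethylsilyl member) and -4.4 kcal/mol (the methyl member); the difference comes to 2.5 kcal/mol, and the lower value belongs to the methyl member.

Taken at B3LYP-D3(BJ)/def2-SVP, the reaction energy is -14.1 kcal/mol in the trimethylsilyl member's case and -13.7 kcal/mol in the methyl member's, 0.4 kcal/mol from each other: no lower member is named.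

Run the methyl member's reaction forwards and the trimethylsilyl member's backwards, on paper: the energy of that exchange is the methyl member's reaction energy less the trimethylsilyl member's.

The shifts from B3LYP/def2-SVP to B3LYP-D3(BJ)/def2-SVP are -12.2 kcal/mol (the trimethylsilyl member) and -9.3 kcal/mol (the methyl member); that takes the difference from -2.5 kcal/mol to +0.4 kcal/mol: a change of 2.9 kcal/mol.

For this class the count runs over 319 pairs, which draw on 277 reactions: 1.0 kcal/mol is the median size of a difference's change, 10.3 kcal/mol that of a reaction energy's shift; in eight pairs out of ten the change is 2.0 kcal/mol or less; ranking is possible at B3LYP/def2-SVP for 261 pairs: at B3LYP-D3(BJ)/def2-SVP the ranking comes out the same in 209, opposite in 1, too close to call in 51; this pair is one of the pairs counted for the class.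

Given a further pair from this class, estimate the difference at B3LYP-D3(BJ)/def2-SVP by the one at B3LYP/def2-SVP; eight times out of ten the two lie within 2.0 kcal/mol; in 209 of the 261 ranked pairs the lower member stays the same; one reaction energy alone shifts by 10.3 kcal/mol in the median, at least double the 1.0 kcal/mol of a difference; the counts compare one setting with the other and give no verdict on either level.

Carried over unchanged, this pair's difference would be off by 2.9 kcal/mol, outside the 2.0 kcal/mol allowed; the methyl member lies lower at B3LYP/def2-SVP, while at B3LYP-D3(BJ)/def2-SVP no lower member can be named.

How often such an estimate holds was counted on some computed cases of the class; for further cases it may hold less often.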